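The bicycle `CC[C:6]1=[C:5](C)[C@H:9]2[N:2]=[N:1][C@:11]1(C)[N:7]=[N:8]2` has two bridgehead carbons: C11 carries a methyl group and C9 carries a hydrogen. Next to them stand C6, which bears an ethyl group and is joined to C11, and C5, which bears a methyl group and is joined to C9. C6-C5 is drawn as a double bond. Two nitrogen bridges span the same bridgeheads: N1 and N2 on one side, N7 and N8 on the other, each pair drawn with a double bond. The reaction as drawn is `CC[C:6]1=[C:5](C)[C@H:9]2[N:2]=[N:1][C@:11]1(C)[N:7]=[N:8]2>>CC[c:6]1[c:11](C)[n:1][n:2][cH:9][c:5]1C.[N:8]#[N:7]`.

As drawn, from left to right, this step is a retro-Diels-Alder loss of dinitrogen from the bicyclic adduct of an azine and an alkyne.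

C11-N7 and N8-C9 are the two bonds that break. N7 and N8 leave as `N#N`, and what remains is `CCc1c(C)cnnc1C`, a six-membered ring that keeps both methyl groups and the ethyl group. How high is the saddle point between these structures? Does that height stay in place from one kind of energy to the next? From which point is it counted?

What follows is electronic energy at ωB97M-V/def2-TZVP on geometries from B3LYP-D3(BJ)/def2-SVP in the gas phase, with each barrier counted from the reactant at its lowest located minimum, wherever nothing else is named. On this footing the step has a 2.3 kcal/mol barrier at ωB97M-V/def2-TZVP//B3LYP-D3(BJ)/def2-SVP in the gas phase, in electronic energy, above the reactant at its lowest located minimum. Zero-point energy is the next term, and with it the calculation arrives at a 1.5 kcal/mol barrier at ωB97M-V/def2-TZVP//B3LYP-D3(BJ)/def2-SVP in the gas phase, in electronic energy with zero-point energy, above the reactant at its lowest located minimum. At B3LYP-D3(BJ)/def2-SVP in the gas phase, electronic energy with zero-point energy in place of electronic energy moves the barrier, counted from the reactant at its lowest located minimum, by 0.8 kcal/mol: the two values count as about the same. Enthalpy comes next on the ladder, and the step then shows a 1.4 kcal/mol barrier at ωB97M-V/def2-TZVP//B3LYP-D3(BJ)/def2-SVP in the gas phase, in enthalpy, above the reactant at its lowest located minimum. The first free energy treats every vibration as harmonic and yields a 1.4 kcal/mol barrier at ωB97M-V/def2-TZVP//B3LYP-D3(BJ)/def2-SVP in the gas phase, in free energy (harmonic, 1 atm), above the reactant at its lowest located minimum. At B3LYP-D3(BJ)/def2-SVP in the gas phase, free energy (harmonic, 1 atm) in place of electronic energy moves the barrier, counted from the reactant at its lowest located minimum, by 0.9 kcal/mol: the two values count as about the same.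

The treatment of low modes after Grimme gives each vibration an entropy between that of a harmonic oscillator and that of a free rotor, closer to the rotor the softer the vibration, while zero-point energy and enthalpy stay harmonic. With this treatment the calculation reaches a 1.4 kcal/mol barrier at ωB97M-V/def2-TZVP//B3LYP-D3(BJ)/def2-SVP in the gas phase, in free energy (low modes after Grimme, 1 atm), above the reactant at its lowest located minimum. The remaining choice is the standard state. Taken with harmonic vibrations, it yields a 1.4 kcal/mol barrier at ωB97M-V/def2-TZVP//B3LYP-D3(BJ)/def2-SVP in the gas phase, in free energy (harmonic, 1 M), above the reactant at its lowest located minimum. Taken with the low-mode treatment, it yields a 1.4 kcal/mol barrier at ωB97M-V/def2-TZVP//B3LYP-D3(BJ)/def2-SVP in the gas phase, in free energy (low modes after Grimme, 1 M), above the reactant at its lowest located minimum.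

From where is the barrier counted, now that one molecule starts the step and no pair of partners is involved? Counted from the minimum at the reactant end of the path, the step shows a 2.3 kcal/mol barrier at ωB97M-V/def2-TZVP//B3LYP-D3(BJ)/def2-SVP in the gas phase, in electronic energy, above the minimum at the reactant end of the path.

Where does the step lead? The path ends with a -63.5 kcal/mol reaction energy at ωB97M-V/def2-TZVP//B3LYP-D3(BJ)/def2-SVP in the gas phase, in electronic energy, between the minima at the two ends of the path. The calculation also finds a -62.5 kcal/mol reaction energy at B3LYP-D3(BJ)/def2-SVP in the gas phase, in electronic energy, between the minima at the two ends of the path.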